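`[N-:1]=[N+:7]=[O:2].CC(C)(C)[CH:3]=[CH2:6]`

The ring of five atoms in which the bonds change takes N1, N7 and O2 from `[N-:1]=[N+:7]=[O:2]` and C3 and C6 from `CC(C)(C)[CH:3]=[CH2:6]`. As drawn, N7 is the middle atom of the three-atom unit, with the formal positive charge on N7 and the formal negative charge on N1. C3 carries the tert-butyl group and C6 is the methylene end. Both paths start from these same two molecules, and each makes one carbon-oxygen bond and one carbon-nitrogen bond. What differs is which carbon takes which end of the three-atom unit.

One way is the substituted carbon at oxygen path: `[N-:1]=[N+:7]=[O:2].CC(C)(C)[CH:3]=[CH2:6]>>CC(C)(C)[C@H:3]1[O:2][N:7]=[N:1][CH2:6]1`. Here O2-C3 and N1-C6 form, and the ring closes to `CC(C)(C)[C@@H:3]1[CH2:6][N:1]=[N:7][O:2]1`. Walking round that ring gives C3, O2, N7, N1, C6, then back to C3.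

The other way is the substituted carbon at nitrogen path: `[N-:1]=[N+:7]=[O:2].CC(C)(C)[CH:3]=[CH2:6]>>CC(C)(C)[C@H:3]1[N:1]=[N:7][O:2][CH2:6]1`. Here O2-C6 and N1-C3 form, giving `CC(C)(C)[C@@H:3]1[CH2:6][O:2][N:7]=[N:1]1`. Its ring runs C3, N1, N7, O2, C6, then back to C3. On both paths O2-N7 drops to a single bond, and the carbon-carbon double bond C3-C6 drops to a single bond too. N7 makes no new bond on either path.

By bond order is meant the Wiberg bond order in the IAO basis, at B3LYP-D3(BJ)/def2-SVP. Open points for later me: how long are the new bonds at each transition state, how far has each one come, how high is each barrier, and where does each transition state sit on its path?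

Start with the substituted carbon at oxygen path. Its saddle point shows O2-C3 at 2.14 Å and N1-C6 at 2.00 Å at the transition state of the substituted carbon at oxygen path. On progress, O2-C3 has made 33% of its change in bond order, and N1-C6 has made 45% of its change in bond order.

Now the other pairing of ends and carbons. The optimised structure there has O2-C6 at 2.06 Å and N1-C3 at 2.04 Å at the transition state of the substituted carbon at nitrogen path. On progress, O2-C6 has made 37% of its change in bond order, and N1-C3 has made 44% of its change in bond order.

Heights next, and the convention for them goes here: unless the sentence names something else, read every energy as electronic energy at ωB97M-V/def2-TZVP on geometries from B3LYP-D3(BJ)/def2-SVP in the gas phase and every barrier as measured from the separated molecules. Setting the two paths side by side, going from the substituted carbon at nitrogen path to the substituted carbon at oxygen path lowers the barrier in electronic energy above the separated molecules at ωB97M-V/def2-TZVP//B3LYP-D3(BJ)/def2-SVP in the gas phase by 1.8 kcal/mol, from 29.1 kcal/mol to 27.3 kcal/mol. The substituted carbon at oxygen path is favoured over the substituted carbon at nitrogen path, of the paths computed.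

Where does each saddle point sit on its path? The transition state of the substituted carbon at oxygen path is early, while the transition state of the substituted carbon at nitrogen path is central.

Then the two drawn rings as end points of their paths. For these products, the reaction energy in electronic energy between the separate, relaxed molecules of the two sides at ωB97M-V/def2-TZVP//B3LYP-D3(BJ)/def2-SVP in the gas phase on the substituted carbon at oxygen path, -14.7 kcal/mol, is lower than that on the substituted carbon at nitrogen path, -13.3 kcal/mol.

Last item for these notes: how do the two barriers look at the level used for the geometries? The barrier in electronic energy above the separated molecules at B3LYP-D3(BJ)/def2-SVP in the gas phase on the substituted carbon at nitrogen path, 23.6 kcal/mol, is higher than that on the substituted carbon at oxygen path, 21.6 kcal/mol.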